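`c1([c:9]c(N2C[C@@H](OC2=O)CNC(C)=O)ccc1C(=O)C)OC[CH:4]=[CH2:5]`

The bonds to watch are C5-C9 and C5-C4 in this step: `c1([c:9]c(N2C[C@@H](OC2=O)CNC(C)=O)ccc1C(=O)C)OC[CH:4]=[CH2:5]>>C(NC(=O)C)[C@@H]1OC(N(c2[c:9]3c(c(C(C)=O)cc2)OC[CH:4][CH2:5]3)C1)=O`. C5-C9 forms between the radical carbon of the arene and the terminal carbon of the allyl group, and C5-C4 falls to a single bond. As drawn, nothing breaks. The change drawn is a closure of a six-membered ring by an aryl radical at an allyl group.

What sits on and beside the reacting atoms? C9 carries the unpaired electron in the reactant and lies between two ring carbons: one holds the ether oxygen of the allyl group, the other the nitrogen of the carbamate ring. An acetyl group stands on the ring carbon next to the ether-bearing one. C5 is a methylene end with two hydrogens, and C4 bears one hydrogen and the methylene attached to oxygen. In the product, C4 is the radical carbon, inside the new ring.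

How long are these two bonds in each structure? In the reactant, the double bond appears as C5-C4 at 1.32 Å in the path's first minimum. The transition state has C5-C9 at 2.27 Å at the transition state and C5-C4 at 1.35 Å in the transition structure. In the product the calculation returns C5-C9 at 1.51 Å at the product end and C5-C4 at 1.48 Å at the product end.

What is the barrier, and where does the step finish? For these energies, values are gas-phase electronic energy, counted from the path's first minimum. Both geometries and energies come from OrbMol v2 (a neural network potential). The calculation finds a 7.7 kcal/mol barrier. The step comes with a reaction energy of -36.0 kcal/mol, between the path's two minima. The barrier comes from one starting conformer. The potential imitates ωB97M-V/def2-TZVPD.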